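The bonds to be made and broken in `O=[C:3]1[CH:6]=[C:7](c2ccccc2)[C@H:9]1c1ccncc1>>O=[C:3]=[CH:6]/[C:7](c1ccccc1)=[CH:9]\c1ccncc1` make a short list. C3-C9 breaks, and no new bond forms between atoms that were apart. C3-C6 rises to a double bond, C7-C9 rises to a double bond, and C6-C7 drops to a single bond. The reactant is a cyclobutenone: a four-membered ring of carbon atoms with a ketone carbonyl as one ring member and one double bond in the ring. C3 is the carbonyl carbon, joined to its oxygen and to C6 and C9. C6 carries a hydrogen and is double-bonded to C7, which carries the phenyl group. C9 is the saturated ring carbon; it carries a hydrogen and a six-membered ring with one nitrogen atom, and it is a stereocentre as drawn. Read along the chain C3-C6-C7-C9, the reactant has single, double, single, with C9 tied back to C3. The product has double, single, double along the same chain, and the tie between its ends is gone. C3 now stands between the oxygen and C6 with two double bonds, which is the ketene unit, and C9 is a vinylic carbon with its stereocentre lost. The product is a vinylketene, an open chain with no four-membered ring. No atom is gained or lost, and every hydrogen stays on its carbon, so the step is an isomerisation of one molecule. The phenyl ring and the nitrogen-containing ring stand outside the list of changing bonds and appear unchanged on both sides. Both structures are drawn neutral, with no formal charges. One question remains for the calculation: how high is the saddle point between these two structures?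

No structure was relaxed in a solvent: each number there rests on single points at the gas-phase geometries and is set against the gas phase; energies are electronic, at B3LYP-D3(BJ)/def2-SVP, the barrier counted from the minimum at the reactant end of the path; 0.5 kcal/mol or less counts as about the same. For this ring opening the calculation finds a barrier of 23.7 kcal/mol in the gas phase. For acetonitrile, the conductor-like model raises the barrier by 1.1 kcal/mol; SMD raises it by 1.2 kcal/mol. For toluene, the conductor-like model raises the barrier by 0.7 kcal/mol; SMD raises it by 0.8 kcal/mol. Acetonitrile and toluene leave the barrier about where the other does, 0.4 kcal/mol apart, both in the conductor-like model. By charge is meant the IAO charge. The labelled atoms are the carbonyl carbon C3, the ring carbons C6 and C7, and C9, which bears the nitrogen-containing ring; C3-C9 breaks, C3-C6 and C7-C9 rise to double bonds, and C6-C7 drops to a single bond. Signs aside, the labelled atoms bear 0.21 e more charge at the transition state than at the reactant end of the path. Take 100 steps computed alike whose labelled atoms bear over 0.10 e more charge, signs aside, at the transition state: acetonitrile in the conductor-like model lowers the barrier in 62 of them, leaves it about the same in 21 and raises it in 17; this step is among the 17 with the higher barrier; in SMD acetonitrile raises this step's barrier.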